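The forecaster saw the drawn structures, the bonds that change, the level and the medium; it saw no number from the calculation. The reaction as drawn is `COC(=O)C[N+:4](=[CH2:5])[O-:2].CN(C)/[CH:9]=[CH:7]/C#N>>COC(=O)C[N:4]1[CH2:5][C@H:7](C#N)[C@@H:9](N(C)C)[O:2]1`. The step drawn here, read from left to right, is a 1,3-dipolar cycloaddition of a nitrone to an alkene. Partner A is `[CH2:5]=[N+:4]([O-:2])CC(=O)OC`, which bears O2, N4 and C5, and partner B is `CN(C)/[CH:9]=[CH:7]/C#N`, which bears C7 and C9. Read off the drawing, C5-C7 and O2-C9 are the two new bonds, and they close a ring of five atoms that holds O2, N4, C5, C7 and C9. C5 carries two hydrogens, C7 carries the cyano group, and C9 carries the dimethylamino group.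

The forecaster reasoned that the unsubstituted C5 would be a small, exposed electrophilic site. It reasoned that the ester-bearing methylene on N4 would sharpen that electrophilicity. The forecaster expected the dimethylamino group to make C7 strongly nucleophilic, and it pictured the attack of C7 on C5 as the dominant interaction. It reasoned that O2-C9 would start to form only once charge had built up on O2 and C9. The transition state should be early in overall bond formation, and O2-C9 should stay much longer than C5-C7 there. The forecaster argued that additions of this kind would be easy on the electronic surface, but that joining two molecules would cost a large entropy penalty. It expected the match between the two partners to keep the free-energy barrier a little below that of an unactivated case.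

The computed picture starts with the shape of the path. The path has a single stage, and its saddle point has a single imaginary frequency of 391i cm-1. C5-C7 makes up 66% of the stretching of the two forming bonds in the imaginary mode, and O2-C9 makes up 34% of the stretching of the two forming bonds in the imaginary mode. The optimised structure at that saddle point has C5-C7 at 2.09 Å at the transition state. The forecast of 2.05 Å for C5-C7 came out 0.04 Å too short, which counts as a hit. At the oxygen terminus the same structure shows O2-C9 at 2.11 Å. The forecast of 2.55 Å for O2-C9 came out 0.44 Å too long. For scale, the finished ring has C5-C7 at 1.56 Å at the product end of the path and O2-C9 at 1.46 Å.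

Distances are one measure of progress, and electron sharing is another. The bond orders are of Wiberg's kind, in the IAO basis and the charges are IAO charges, at B3LYP-D3(BJ)/def2-SVP. The saddle point carries a C5-C7 bond order of 0.44 at the transition state and an O2-C9 bond order of 0.33. Alongside these, the calculation gives a C5-N4 bond order of 1.34, a C7-C9 bond order of 1.25 and an N4-O2 bond order of 1.15. C5-C7 has covered 46% of the way to its product bond order, and O2-C9 has covered 37% of the way to its product bond order. On average the two forming bonds stand at 41% of their change in bond order. Where, then, does the saddle point stand along the path? The blind forecast that the transition state would be early does not hold: this is a central transition state.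

The energies remain. What follows is free energy (low modes after Grimme, 1 M) at ωB97M-V/def2-TZVP on geometries from B3LYP-D3(BJ)/def2-SVP in the gas phase, with each barrier counted from the separated molecules, wherever nothing else is named. Between the two ends of the step the calculation finds a -11.5 kcal/mol reaction energy at ωB97M-V/def2-TZVP//B3LYP-D3(BJ)/def2-SVP in the gas phase, in free energy (low modes after Grimme, 1 M), between the separate, relaxed molecules of the two sides. The cost of reaching the saddle point can be split by partner. The 20.6 kcal/mol of electronic energy to distort partner A, the 12.4 kcal/mol of electronic energy to distort partner B and the electronic interaction energy of -30.4 kcal/mol between them add up to the barrier of 2.6 kcal/mol in electronic energy above the separated molecules at B3LYP-D3(BJ)/def2-SVP in the gas phase. The climb that includes the thermal terms comes out as a 23.2 kcal/mol barrier at ωB97M-V/def2-TZVP//B3LYP-D3(BJ)/def2-SVP in the gas phase, in free energy (low modes after Grimme, 1 M), above the separated molecules. The blind forecast of 19.5 kcal/mol for the barrier in free energy (low modes after Grimme, 1 M) above the separated molecules at ωB97M-V/def2-TZVP//B3LYP-D3(BJ)/def2-SVP in the gas phase came out 3.7 kcal/mol too low.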